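What does it cost the radical carbon of this aromatic ring to reach the inner carbon of the neighbouring allyl group? The step as drawn is `C(C)Cc1c(c(c(Cl)c(OC[CH:9]=[CH2:1])[c:6]1)O)Oc1c2c([C@@H](CC)OC2=O)c(Cl)c(c1Cl)O>>O1C[C@@H:9]([c:6]2c(CCC)c(c(O)c(Cl)c21)Oc1c(Cl)c(c(Cl)c2[C@@H](CC)OC(c21)=O)O)[CH2:1]`. In kind, the step is a five-membered ring closure by an aryl radical onto an allyl group. In the reactant, C6 is the radical centre, a ring carbon that carries no substituent. On one side it is flanked by the ring carbon bearing the propyl group, and on the other by the ring carbon bearing the allyloxy oxygen. C9 is the inner carbon of the double bond, and C1 is its terminal methylene. One bond forms, C9-C6. C1-C9 becomes a single bond. In the product, C1 is a methylene radical outside the new ring. Besides the two carbons of the new bond, that ring takes in the methylene next to oxygen, the oxygen itself and the aromatic carbon bearing it. The chlorine, the hydroxyl group and the aryloxy group occupy the other ring positions.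

How far apart are C6 and C9 in the transition state, and how much has C1-C9 stretched there? The calculation gives a C9-C6 length of 2.35 Å in the transition structure, with C1-C9 at 1.34 Å at the saddle. Beside these stand C1-C9 measuring 1.32 Å in the path's first minimum, C1-C9 measuring 1.49 Å at the path's product end and C9-C6 measuring 1.53 Å at the path's end.

What is the barrier, and where does the step finish in energy? Barriers count from the path's first minimum, in gas-phase electronic energy. Energies and coordinates were computed with OrbMol v2 (a neural network potential). The closure of the ring meets a barrier of 3.3 kcal/mol. It comes with a reaction energy of -35.0 kcal/mol from the first minimum to the last. The path was followed from one starting conformer. The potential was built to copy ωB97M-V with def2-TZVPD.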